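`C1CC(/[N:3]=[CH:8]/[CH:2]=[N+:4]=[N-:7])C1`

Reading the drawing for my notes: a cyclobutyl group sits on N3, and C8 and C2 each carry one hydrogen, in `C1CC(/[N:3]=[CH:8]/[CH:2]=[N+:4]=[N-:7])C1>>C1CC([n:3]2[n:7][n:4][cH:2][cH:8]2)C1`.

As drawn, from left to right, this step is a ring closure of an alpha-diazoimine to a 1,2,3-triazole.

On the left is an open chain: N3 is double-bonded to C8, C8 is singly bonded to C2, and C2 carries the diazo group, whose central atom N4 bears a formal plus and whose end atom N7 bears a formal minus. On the right stands a triazole with no formal charges, a five-membered ring of three adjacent nitrogens and two adjacent carbons, with the cyclobutyl group on a ring nitrogen. The new bond is N3-N7, and it closes the ring. N3-C8 drops to a single bond, and so does C2-N4. C8-C2 rises to a double bond. The drawing has no bond that breaks. N3 is now bonded to three heavy atoms: C8, N7 and the cyclobutyl carbon. N7 now has two ring neighbours, N3 and N4.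

A reaction energy is the difference between the reactant and the product, each at its lowest located minimum; all energies are electronic energies in the gas phase; one set of geometries, optimised at B3LYP-D3(BJ)/def2-SVP, serves both levels. From B3LYP-D3(BJ)/def2-SVP to ωB97M-V/def2-TZVP this step's reaction energy goes from -22.5 kcal/mol to -26.8 kcal/mol; that is a shift of -4.3 kcal/mol. Within the class, over 92 counted steps, the shift has a median of -4.5 kcal/mol, eight of ten from -5.7 kcal/mol to -3.9 kcal/mol; this step is among those counted and lies inside that span. With a further step of this class in hand, the estimate of the reaction energy at ωB97M-V/def2-TZVP is the value at B3LYP-D3(BJ)/def2-SVP less 4.5 kcal/mol, with a margin of 1.2 kcal/mol (how far the span above reaches from its median); it is the shift's spread that the margin measures: how near either level comes to the true value is another matter. Worked on this step, -22.5 kcal/mol less 4.5 kcal/mol makes -27.0 kcal/mol; the calculation at ωB97M-V/def2-TZVP has -26.8 kcal/mol, a gap of 0.2 kcal/mol, inside the margin.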